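`C[c:6]1oc(=O)[cH:8][cH:9][cH:7]1.OC[C:5]#[CH:2]>>C[C@@:6]12OC(=O)[C@@H:8]([CH:9]=[CH:7]1)[C:5](CO)=[CH:2]2`

`O=c1o[c:6](C(F)(F)F)[cH:7][cH:9][cH:8]1.OC[C:5]#[CH:2]>>O=C1O[C@:6]2(C(F)(F)F)[CH:7]=[CH:9][C@H:8]1[C:5](CO)=[CH:2]2`

Each of the two reactions drawn here, read from left to right, is a Diels-Alder reaction of a 2-pyrone with an alkyne.

In the methyl member and the trifluoromethyl member alike, the alkyne is the same molecule, a three-carbon alcohol whose triple bond runs between C5, which carries the hydroxymethyl group, and the terminal carbon C2, which carries a hydrogen. Its partner in each case is a pyrone, a cyclic ester. The ring has six members, five carbons and one oxygen, and one of the carbons bears the carbonyl oxygen. Going round the ring from the carbonyl carbon, the next atoms are C8, C9, C7 and C6, and C6 closes the ring through the ring oxygen. Each of C8, C9 and C7 carries a hydrogen.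

Two bonds form, C8-C5 and C6-C2, and no bond breaks as drawn. C5-C2 drops to a double bond, C8-C9 and C7-C6 each drop to a single bond, and C9-C7 rises to a double bond.

The one group that is changed is the substituent on C6: a methyl group in the methyl member, a trifluoromethyl group in the trifluoromethyl member. It sits directly on an atom that gains a bond: C6 is one end of the new bond C6-C2.

Each product is a bridged bicyclic lactone with C6 and C8 as bridgeheads, linked by three bridges of two atoms each: the ring oxygen and the carbonyl carbon, then C7 and C9 joined by a double bond, then C2 and C5 joined by a double bond.

The kind of energy and the medium stay the same throughout: electronic energy, in the gas phase; the zero of both barriers is the separated molecules; no structure is optimised anew for either level: the geometries are those of B3LYP-D3(BJ)/def2-SVP; which barrier is the lower is said only for gaps over 1.0 kcal/mol.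

At B3LYP/def2-SVP the calculation gives 27.4 kcal/mol for the methyl member and 25.0 kcal/mol for the trifluoromethyl member: the trifluoromethyl member has the lower barrier, by 2.4 kcal/mol.

The methyl member's barrier stands at 18.1 kcal/mol and the trifluoromethyl member's at 15.8 kcal/mol at B3LYP-D3(BJ)/def2-SVP; the gap is 2.3 kcal/mol, and the lower barrier is the trifluoromethyl member's.

The methyl member's barrier moves by -9.3 kcal/mol from B3LYP/def2-SVP to B3LYP-D3(BJ)/def2-SVP, the trifluoromethyl member's by -9.2 kcal/mol: the gap (the trifluoromethyl member's barrier less the methyl member's) goes from -2.4 kcal/mol to -2.3 kcal/mol and so moves by 0.1 kcal/mol.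

Taking the counted pairs of the class together, 533 pairs of 315 reactions, 9.3 kcal/mol is the median size of a barrier's move and 0.9 kcal/mol that of a gap's; eight of ten gaps move by 2.0 kcal/mol or less; 329 of the pairs have a gap that is called at B3LYP/def2-SVP: at B3LYP-D3(BJ)/def2-SVP the order is kept in 238 of these, turned round in 6 and too close to call in 85; the count takes in this pair too.

With a further pair of the class in view, take the gap at B3LYP/def2-SVP as the estimate of the gap at B3LYP-D3(BJ)/def2-SVP, usually to within 2.0 kcal/mol; a barrier by itself moves by 9.3 kcal/mol in the median, at least twice as far as a gap (0.9 kcal/mol); the 2.0 kcal/mol comes from the spread of the gaps' moves and says nothing of the error of either level.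

The gap of this pair moves by 0.1 kcal/mol, which lies within the 2.0 kcal/mol that covers eight cases of ten; and the order stands: the lower barrier is the trifluoromethyl member's at B3LYP/def2-SVP and at B3LYP-D3(BJ)/def2-SVP.

How often such an estimate holds was counted on some computed cases of the class; for further cases it may hold less often.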